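I start with the drawing: `COC[N:4]=[N+:8]=[N-:2].C[C:3](C)=[CH:6]C1CC1>>COC[N:4]1[N:8]=[N:2][C@H:6](C2CC2)[C:3]1(C)C`. In the molecule with the three nitrogens, N4 carries a methoxymethyl group, and N8 stands between N4 and the terminal N2. In the other molecule, C3 carries two methyl groups. C6 carries one hydrogen and a cyclopropyl ring. So the double bond C3-C6 has two methyl groups at one end and a cyclopropyl ring at the other.

Now I read across the arrow. N4 ends up on C3, the carbon with the two methyl groups. N2 ends up on C6, the carbon with the cyclopropyl ring. I commit to that: N4-C3 forms, and N2-C6 forms. C3-C6 drops to a single bond. N4-N8 drops to a single bond. The product holds a five-membered ring of N4, N8, N2, C6 and C3.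

The step drawn here, read from left to right, is a 1,3-dipolar cycloaddition of an azide to an alkene.

The saddle point and the minima on both sides were optimised at B3LYP-D3(BJ)/def2-SVP. That is the geometry's own level. Every other level is a single point on those geometries. Two questions are open. What does each change of level do to the barrier? And how high is the barrier at each level? Now I fix how to read the numbers: unless the sentence names something else, read every energy as electronic energy at B3LYP-D3(BJ)/def2-SVP in the gas phase and every barrier as measured from the separated molecules.

I take the shifts first. I stay with the same basis set and look at the dispersion term alone. In the calculation, at B3LYP-D3(BJ)/def2-SVP, in electronic energy, the D3(BJ) dispersion term lowers the barrier, counted from the separated molecules, by 9.5 kcal/mol. Next I take the single point with another functional and another basis set. For this saddle point, from B3LYP-D3(BJ)/def2-SVP to PBE0-D3(BJ)/def2-TZVP//B3LYP-D3(BJ)/def2-SVP the barrier, counted from the separated molecules, rises by 4.9 kcal/mol; both barriers are in electronic energy in the gas phase.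

Now the barriers themselves, in that same order. For this one step, level after level on the same structures (the saddle point and the minima on both sides, from B3LYP-D3(BJ)/def2-SVP), the barrier in electronic energy above the separated molecules in the gas phase reads 14.4 kcal/mol at B3LYP-D3(BJ)/def2-SVP, 23.9 kcal/mol at B3LYP/def2-SVP and 19.3 kcal/mol at PBE0-D3(BJ)/def2-TZVP.

The reaction energies get their own look, again in that order. The calculation gives the step a reaction energy of -29.5 kcal/mol at B3LYP-D3(BJ)/def2-SVP in the gas phase, in electronic energy, between the separate, relaxed molecules of the two sides. Next comes a reaction energy of -19.4 kcal/mol at B3LYP/def2-SVP//B3LYP-D3(BJ)/def2-SVP in the gas phase, in electronic energy, between the separate, relaxed molecules of the two sides. The third entry is a reaction energy of -30.3 kcal/mol at PBE0-D3(BJ)/def2-TZVP//B3LYP-D3(BJ)/def2-SVP in the gas phase, in electronic energy, between the separate, relaxed molecules of the two sides.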